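Notes on one barrier. The step as drawn: `COC(=O)[C@@]1(SC)C[C@@H:1]2[CH:5]=[CH:2][C@H:7]1[C:9](=O)[O:6]2>>O=[C:9]=[O:6].COC(=O)[C@@]1(SC)C[CH:1]=[CH:5][CH:2]=[CH:7]1`. Reacting atoms first. C7 carries the carbonyl carbon C9 and is bonded to the ring carbon that holds the ester group and the methylthio group. C1 carries the ring oxygen O6 and is bonded to the ring methylene. C5 and C2 are the alkene carbons of the bridge between C1 and C7. C7-C9 breaks and C1-O6 breaks, and carbon dioxide leaves as C9 with O6 and its carbonyl oxygen. C2-C5 drops to a single bond, C7-C2 rises to a double bond, C5-C1 rises to a double bond, and O6-C9 gains double-bond character.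

As drawn, from left to right, this step is a retro-Diels-Alder loss of carbon dioxide from the bicyclic adduct of a 2-pyrone and an alkene.

How high is the saddle point between these two ends? And how many numbers can carry the name barrier for that one saddle point, once the kind of energy, the level and the medium are varied?

Energies are given in electronic energy at ωB97M-V/def2-TZVP//B3LYP-D3(BJ)/def2-SVP in the gas phase, unless something else is named, and a barrier is counted from the reactant at its lowest located minimum. On that convention the saddle point comes with a 39.4 kcal/mol barrier in electronic energy above the reactant at its lowest located minimum at ωB97M-V/def2-TZVP//B3LYP-D3(BJ)/def2-SVP in the gas phase.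

Now the kind of energy, one term at a time. With zero-point energy counted, the calculation gives a 36.8 kcal/mol barrier in electronic energy with zero-point energy above the reactant at its lowest located minimum at ωB97M-V/def2-TZVP//B3LYP-D3(BJ)/def2-SVP in the gas phase. The enthalpy of activation is the difference in enthalpy between the saddle point and the reactant, the heat that has to go in at constant pressure to get from one to the other. Enthalpy brings a 37.0 kcal/mol barrier in enthalpy above the reactant at its lowest located minimum at ωB97M-V/def2-TZVP//B3LYP-D3(BJ)/def2-SVP in the gas phase. Harmonic free energy comes to a 36.7 kcal/mol barrier in free energy (harmonic, 1 atm) above the reactant at its lowest located minimum at ωB97M-V/def2-TZVP//B3LYP-D3(BJ)/def2-SVP in the gas phase. Low modes after Grimme give a 36.6 kcal/mol barrier in free energy (low modes after Grimme, 1 atm) above the reactant at its lowest located minimum at ωB97M-V/def2-TZVP//B3LYP-D3(BJ)/def2-SVP in the gas phase. The standard state comes next, and the harmonic treatment has a 36.7 kcal/mol barrier in free energy (harmonic, 1 M) above the reactant at its lowest located minimum at ωB97M-V/def2-TZVP//B3LYP-D3(BJ)/def2-SVP in the gas phase. The treatment after Grimme has a 36.6 kcal/mol barrier in free energy (low modes after Grimme, 1 M) above the reactant at its lowest located minimum at ωB97M-V/def2-TZVP//B3LYP-D3(BJ)/def2-SVP in the gas phase.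

Now the level of theory, on fixed structures. What does each level give? With the saddle point and the minima on both sides kept as optimised at B3LYP-D3(BJ)/def2-SVP, the barrier in electronic energy above the reactant at its lowest located minimum in the gas phase comes to 32.9 kcal/mol at B3LYP-D3(BJ)/def2-SVP, 30.4 kcal/mol at B3LYP-D3(BJ)/def2-TZVP, 41.1 kcal/mol at M06-2X/6-31G(d), 36.2 kcal/mol at PBE0-D3(BJ)/def2-TZVP and 39.4 kcal/mol at ωB97M-V/def2-TZVP. Pair by pair, set against B3LYP-D3(BJ)/def2-SVP, B3LYP-D3(BJ)/def2-TZVP//B3LYP-D3(BJ)/def2-SVP lowers the barrier, counted from the reactant at its lowest located minimum, by 2.5 kcal/mol, both in electronic energy in the gas phase. Next, set against B3LYP-D3(BJ)/def2-SVP, PBE0-D3(BJ)/def2-TZVP//B3LYP-D3(BJ)/def2-SVP raises the barrier, counted from the reactant at its lowest located minimum, by 3.3 kcal/mol, both in electronic energy in the gas phase. Then, set against B3LYP-D3(BJ)/def2-SVP, M06-2X/6-31G(d)//B3LYP-D3(BJ)/def2-SVP raises the barrier, counted from the reactant at its lowest located minimum, by 8.2 kcal/mol, both in electronic energy in the gas phase.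

Last comes the medium. Going from the gas phase to a conductor-like polarizable continuum model of acetonitrile at B3LYP-D3(BJ)/def2-SVP, in electronic energy, lowers the barrier, counted from the reactant at its lowest located minimum, by 2.5 kcal/mol, and going from the gas phase to the SMD (solvation model based on density) continuum model of acetonitrile at B3LYP-D3(BJ)/def2-SVP, in electronic energy, lowers the barrier, counted from the reactant at its lowest located minimum, by 2.3 kcal/mol. Going from the gas phase to a conductor-like polarizable continuum model of toluene at B3LYP-D3(BJ)/def2-SVP, in electronic energy, lowers the barrier, counted from the reactant at its lowest located minimum, by 1.2 kcal/mol, while going from the gas phase to the SMD (solvation model based on density) continuum model of toluene at B3LYP-D3(BJ)/def2-SVP, in electronic energy, moves the barrier, counted from the reactant at its lowest located minimum, by 0.9 kcal/mol, which counts as about the same.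

The step ends with a -10.1 kcal/mol reaction energy in electronic energy between the minima at the two ends of the path at ωB97M-V/def2-TZVP//B3LYP-D3(BJ)/def2-SVP in the gas phase. The same path shows a -14.2 kcal/mol reaction energy in electronic energy between the minima at the two ends of the path at B3LYP-D3(BJ)/def2-SVP in the gas phase.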